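`Fc1ccccc1[C:8]#[N+:7][S-:4].c1coc([C:5]#[CH:9])n1`

C8 bears a phenyl ring with a fluorine ortho to the point of attachment, and it is triply bonded to N7, which carries the formal positive charge and bears the negatively charged terminal S4. The alkyne has an oxazole ring on C5, joined through the ring carbon between oxygen and nitrogen, while its other end, C9, carries only hydrogen. The reaction as drawn is `Fc1ccccc1[C:8]#[N+:7][S-:4].c1coc([C:5]#[CH:9])n1>>Fc1ccccc1-[c:8]1[n:7][s:4][c:5](-c2ncco2)[cH:9]1`. The step drawn here, read from left to right, is a 1,3-dipolar cycloaddition of a nitrile sulfide to an alkyne. Comparing the two sides, C8-C9 forms and S4-C5 forms, so the two ends of the dipole are tied to the two alkyne carbons. The new ring has five members: the carbon, nitrogen and sulfur of the dipole and both alkyne carbons. In the product, the fluorophenyl ring stands next to the ring nitrogen and the oxazole ring next to the ring sulfur.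

The forecaster judged the nitrile sulfide a weakly bound, transient dipole. It expected the oxazole ring to polarize the triple bond. It concluded that a soft and reactive dipole should meet this alkyne over a low barrier. The nitrile sulfide was thought to be intrinsically unstable. The product should gain two strong sigma bonds and a stabilized ring. The forecaster concluded that the reaction energy should be strongly negative.

The question of height now needs a convention: the level is ωB97M-V/def2-TZVP//B3LYP-D3(BJ)/def2-SVP in the gas phase and the energies are given in electronic energy, unless something else is named; a barrier is counted from the separated molecules. On that footing the calculation gives a barrier of 9.3 kcal/mol in electronic energy above the separated molecules at ωB97M-V/def2-TZVP//B3LYP-D3(BJ)/def2-SVP in the gas phase. The blind forecast of 11.0 kcal/mol for the barrier in electronic energy above the separated molecules at ωB97M-V/def2-TZVP//B3LYP-D3(BJ)/def2-SVP in the gas phase was 1.7 kcal/mol too high, which counts as a hit.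

The same saddle point also has a barrier of 17.3 kcal/mol in electronic energy above the complex of the two partners at ωB97M-V/def2-TZVP//B3LYP-D3(BJ)/def2-SVP in the gas phase. Counted from the complex of the two partners the barrier in electronic energy at B3LYP-D3(BJ)/def2-SVP in the gas phase is 10.2 kcal/mol higher than counted from the separated molecules. One caution: in a basis of this size each partner borrows the other's basis functions once the two are close, which lowers the complex and the transition state by a few kcal/mol against the separated molecules (basis-set superposition).

Next comes the level of theory. On the geometries optimised at B3LYP-D3(BJ)/def2-SVP, the saddle point's and those of the minima on both sides, the barrier in electronic energy above the separated molecules in the gas phase comes to 4.6 kcal/mol at B3LYP-D3(BJ)/def2-SVP, 8.7 kcal/mol at M06-2X/6-31G(d), 11.6 kcal/mol at ωB97X-D/6-311+G(d,p), 9.0 kcal/mol at ωB97X-D/def2-SVP and 9.3 kcal/mol at ωB97M-V/def2-TZVP. Set against the level of the geometries, going from B3LYP-D3(BJ)/def2-SVP to M06-2X/6-31G(d)//B3LYP-D3(BJ)/def2-SVP, in electronic energy in the gas phase, raises the barrier, counted from the separated molecules, by 4.2 kcal/mol. In the same comparison, going from B3LYP-D3(BJ)/def2-SVP to ωB97X-D/def2-SVP//B3LYP-D3(BJ)/def2-SVP, in electronic energy in the gas phase, raises the barrier, counted from the separated molecules, by 4.5 kcal/mol, and going from B3LYP-D3(BJ)/def2-SVP to ωB97X-D/6-311+G(d,p)//B3LYP-D3(BJ)/def2-SVP, in electronic energy in the gas phase, raises the barrier, counted from the separated molecules, by 7.1 kcal/mol.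

The step has a reaction energy in electronic energy between the separate, relaxed molecules of the two sides at ωB97M-V/def2-TZVP//B3LYP-D3(BJ)/def2-SVP in the gas phase that comes to -91.7 kcal/mol. The blind forecast of -68.0 kcal/mol for the reaction energy in electronic energy between the separate, relaxed molecules of the two sides at ωB97M-V/def2-TZVP//B3LYP-D3(BJ)/def2-SVP in the gas phase was 23.7 kcal/mol too high. The path shows a reaction energy in electronic energy between the minima at the two ends of the path at ωB97M-V/def2-TZVP//B3LYP-D3(BJ)/def2-SVP in the gas phase that comes to -83.6 kcal/mol. The same path carries a reaction energy in electronic energy between the minima at the two ends of the path at B3LYP-D3(BJ)/def2-SVP in the gas phase that comes to -75.5 kcal/mol.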